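`FC(F)(F)[C:8]([O:9][CH2:5][CH:7]=[CH2:2])=[S:6]`

S6-C2 and O9-C5 are the two bonds at stake in `FC(F)(F)[C:8]([O:9][CH2:5][CH:7]=[CH2:2])=[S:6]>>FC(F)(F)[C:8](=[O:9])[S:6][CH2:2][CH:7]=[CH2:5]`. The step drawn here, read from left to right, is a [3,3] rearrangement of an O-allylic thiono compound to the S-allylic thiolo compound, drawn as one step. The reactant is a single neutral molecule in which C8 bears a trifluoromethyl group, a double bond to S6 and a single bond to O9. O9 links C8 to a three-carbon chain: C5 is a methylene carbon bonded to O9, C7 carries one hydrogen, and C2 is the terminal methylene carbon, double-bonded to C7. The product is an isomer of the reactant, a carbonyl compound in which S6 links C8 to the chain through C2. S6-C2 is the new bond, between the thiocarbonyl sulfur of the reactant and the terminal carbon of the chain. O9-C5 is lost, and O9 keeps only its bond to C8. C8-O9 rises to a double bond and S6-C8 drops to a single bond. In the chain, C5-C7 rises to a double bond and C7-C2 drops to a single bond. C5 ends as the terminal methylene carbon of the product, and C2 as the methylene carbon bonded to sulfur. The two levels differ in how the energy is computed, not in the structures: the geometries are those of B3LYP-D3(BJ)/def2-SVP; by reaction energy is meant the difference between the reactant and the product, each at its lowest located minimum; the energies are electronic, in the gas phase. At M06-2X/def2-TZVP this step's reaction energy is -10.8 kcal/mol; at ωB97M-V/def2-TZVP it is -12.2 kcal/mol; that is a shift of -1.4 kcal/mol. In this class, with 344 steps counted, the same change of level shifts the reaction energy by -1.4 kcal/mol in the median, by -1.8 kcal/mol to -1.1 kcal/mol in eight of ten; this step is among those counted and lies inside that span. On a further step of the class, the estimate of the reaction energy at ωB97M-V/def2-TZVP is the value at M06-2X/def2-TZVP less 1.4 kcal/mol, with a margin of 0.4 kcal/mol, that span's farthest reach from its median; what the margin covers is the shift's spread among the counted steps, not the error of either level. Worked on this step, -10.8 kcal/mol less 1.4 kcal/mol makes -12.2 kcal/mol: the value at ωB97M-V/def2-TZVP, to the tenth.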